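Two bonds have to be made in `N#C[C:4]1=[CH:1][CH:9]=[CH:5]C1.C[CH:6]=[O:2]>>C[C@@H:6]1[C@@:4]2(C#N)C[C@H:5]([CH:9]=[CH:1]2)[O:2]1`: C4-C6 forms and C5-O2 forms. No bond is lost outright: C4-C1, C9-C5 and C6-O2 each drops to a single bond, while C1-C9 rises to a double bond. The step drawn here, read from left to right, is a hetero-Diels-Alder reaction of a diene with a heterodienophile.

What are the two molecules on the left? The first is a cyclopentadiene, a five-membered carbon ring with its two double bonds at C4-C1 and C9-C5 and one methylene carbon. The second is acetaldehyde, whose carbonyl group is C6-O2.

What stands on the four atoms that take up the new bonds? C4 carries the cyano group, and C6 carries the methyl group and a hydrogen. C5 carries a hydrogen, and O2 carries nothing beyond its bond to C6.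

What is on the right? There is one bicyclic molecule, and O2 now stands between two carbons as an ether oxygen. A six-membered ring runs through C4, C6, O2, C5, C9 and C1, and the methylene carbon bridges C4 and C5 across it. C4, C5 and C6 are stereocentres in this product, and the molecules on the left have none.

Throughout this class two molecules become one; each reaction energy is the difference between the separate, relaxed molecules of the two sides: what the product side has, less what the reactant side has; everything here is at B3LYP-D3(BJ)/def2-SVP in the gas phase, the geometries and harmonic frequencies too; each species counts as an ideal gas at 1 atm, 298.15 K. This step's reaction energy: -4.1 kcal/mol in electronic energy, 14.6 kcal/mol in free energy; the correction is +18.7 kcal/mol. +15.2 kcal/mol is the entropy term by itself: two freely moving molecules have become one, which trades translation and rotation for vibration; the remaining +3.5 kcal/mol of the correction comes from zero-point energy and thermal enthalpy. Taking every class together, over 22,021 computed steps in which two molecules become one, none larger than 28 non-hydrogen atoms, the median of the corrections is +18.1 kcal/mol and four in five fall between +16.1 kcal/mol and +19.7 kcal/mol; so a step of no known class is estimated by its electronic reaction energy plus 18.1 kcal/mol, with 2.0 kcal/mol as the margin. The margin is too narrow for some kinds of joining, though, whose correction is only about 15 kcal/mol. In this class by itself 648 steps are counted: a median correction of +18.7 kcal/mol, with four in five from +17.1 kcal/mol to +19.4 kcal/mol; the step told here stands inside that range. The finer rule puts the reaction energy in free energy of a further step of the class at its electronic reaction energy plus 18.7 kcal/mol, margin 1.6 kcal/mol, as far as that range reaches from the median; it is the correction's spread that the margin measures: how accurate the reaction energy is at this level is another matter. Here the rule by the count of molecules yields 14.0 kcal/mol and the calculation 14.6 kcal/mol: a gap of 0.6 kcal/mol, inside that rule's margin of 2.0 kcal/mol. The class's rule on this step: -4.1 kcal/mol plus 18.7 kcal/mol gives 14.6 kcal/mol, which is the computed value to the tenth; on this step the class's rule is the closer of the two.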